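What has to be made and what has to be broken in this step: `C[NH:4][CH:3](C)[N:1]=[C:6]=O>>C[NH:4][C:6](=O)/[N:1]=[CH:3]/C`?

The bond to make is N4-C6, and the bond to break is C3-N4. The bonds that change in this step: a carbon-nitrogen bond forms, a carbon-nitrogen bond breaks, a carbon-nitrogen single bond becomes a double bond and a carbon-nitrogen double bond becomes a single bond; the members of its class, steps that start from one molecule, drawn from a public data set and recomputed here, share this pattern. Of a structure only the changing bonds, and which of them have an atom in common, decide on membership; 10 non-hydrogen atoms is the largest member's size.

Let us go through the reactant atom by atom. It is one open-chain molecule. C3 is a saturated carbon with four neighbours: a methyl group, a hydrogen, the amine nitrogen N4 and the nitrogen N1. N4 carries a methyl group and a hydrogen of its own. N1 is the nitrogen of an isocyanate group: it is doubly bonded to C6, and C6 is doubly bonded to an oxygen as well. C6 carries nothing beyond N1 and that oxygen. N4 and C6 share no bond in the reactant; they stand at the two ends of the chain N4, C3, N1, C6.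

At the saddle point the reacting atoms N1, C3, N4 and C6 form a ring of four atoms. N1-C6 drops to a single bond, and C3-N1 rises to a double bond. In the product, C6 bears the oxygen, N1 and N4, while C3 bears its methyl group, its hydrogen and N1.

In this class one molecule passes through the saddle point; level, geometries and harmonic frequencies: B3LYP-D3(BJ)/def2-SVP, gas phase; both barriers count from the minimum at the reactant end of the path. Vibrations keep half a quantum each even at absolute zero: the zero-point energy; its change on the way to the saddle point goes into the barrier. This step has an electronic barrier of 40.1 kcal/mol; with zero-point energy it stands at 38.8 kcal/mol: a correction of -1.3 kcal/mol. 99 steps of the class are counted: their median correction is -1.6 kcal/mol, and four of five run from -2.5 kcal/mol to -0.8 kcal/mol; this step's correction lies inside that range. A margin of 0.9 kcal/mol around the electronic barrier less 1.6 kcal/mol took in at least four in five of these steps: keep it for a further step. On this step the rule predicts 38.5 kcal/mol, the calculation finds 38.8 kcal/mol, 0.3 kcal/mol away, inside the margin.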